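What sits on the reacting atoms as drawn? In the diazo partner `[N-:4]=[N+:9]=[CH:1]S(=O)(=O)c1ccccc1`, C1 bears one hydrogen and the sulfonyl group with its phenyl ring, and N9 and N4 run on from C1 as the diazo unit. The other partner is a terminal alkyne, `[CH:2]#[C:5]SC` in one member and `[CH:2]#[C:5]C` in the other: C2 bears the hydrogen and C5 bears the group that varies, methylthio or methyl. Two bonds form, C1-C2 and N4-C5, and a ring of five atoms closes, giving `CS[C:5]1=[CH:2][C@@H:1](S(=O)(=O)c2ccccc2)[N:9]=[N:4]1` or `C[C:5]1=[CH:2][C@@H:1](S(=O)(=O)c2ccccc2)[N:9]=[N:4]1`. The change stands directly on C5, an atom that gains a bond, and nothing else differs.

What could such a change do to the barrier? From the structures the forecaster reasoned that the sulfonyl group would pull electron density out of the diazo compound. Such a partner should react best with an alkyne carrying a raised highest occupied orbital. The forecaster argued that the sulfur lone pair would do this by conjugation with the triple bond, pushing electron density onto C2. The methyl group was expected to donate only weakly. The forecaster also thought that sulfur would support partial positive character at C5. The forecaster expected the methylthio member to have the lower barrier, by a clear margin.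

The level is ωB97M-V/def2-TZVP//B3LYP-D3(BJ)/def2-SVP in the gas phase and the energies are given in electronic energy, unless something else is named; a barrier is counted from the separated molecules. The blind forecast that the methylthio member would have the lower barrier holds: the barrier in electronic energy above the separated molecules at ωB97M-V/def2-TZVP//B3LYP-D3(BJ)/def2-SVP in the gas phase for the methyl member, 18.4 kcal/mol, is higher than that for the methylthio member, 14.6 kcal/mol. On the size of the gap, the blind forecast of 2.5 kcal/mol for the gap by which the methylthio member would lie below the other, both barriers taken in electronic energy above the separated molecules at ωB97M-V/def2-TZVP//B3LYP-D3(BJ)/def2-SVP in the gas phase, came out 1.3 kcal/mol too small, which counts as a hit. As computed, the barrier in electronic energy above the separated molecules at ωB97M-V/def2-TZVP//B3LYP-D3(BJ)/def2-SVP in the gas phase of the methylthio member lies 3.8 kcal/mol below that of the methyl member.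

Does that answer depend on the method behind the energies? In the calculation, the barrier in electronic energy above the separated molecules at B3LYP-D3(BJ)/def2-SVP in the gas phase for the methylthio member, 8.2 kcal/mol, is lower than that for the methyl member, 12.3 kcal/mol.

A barrier alone says nothing about the structures at the top. What has to be known next is how each transition state looks at the bonds that form. The group stands on C5. The bond to ask about next is N4-C5. How long is it in each member? In the optimised structures, N4-C5 at the transition state of the methylthio member, 2.46 Å, is longer than that bond at the transition state of the methyl member, 2.38 Å. The terminal carbon C2 is the other place to check, where C1-C2 forms. C1-C2 at the transition state of the methylthio member, 2.18 Å, is shorter than that bond at the transition state of the methyl member, 2.22 Å.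

Do lengths alone tell how far each bond has come? For that one needs bond orders. The bond orders are of Wiberg's kind, in the IAO basis, at B3LYP-D3(BJ)/def2-SVP. The two members are about the same in the share of its change in bond order that C1-C2 has made and the share of its change in bond order that N4-C5 has made, all at the transition state. Placed on the path, the transition state is early in both members.

Where does the step end, once the ring stands? By the calculation, the reaction energy in electronic energy between the separate, relaxed molecules of the two sides at ωB97M-V/def2-TZVP//B3LYP-D3(BJ)/def2-SVP in the gas phase for the methylthio member, -57.4 kcal/mol, is lower than that for the methyl member, -56.3 kcal/mol.

One question remains for this pair. Does the N4-C5 distance at the transition state go along with the barrier?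

In this pair the lower barrier in electronic energy above the separated molecules at ωB97M-V/def2-TZVP//B3LYP-D3(BJ)/def2-SVP in the gas phase goes with the longer N4-C5 distance at the transition state.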